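Which bonds change, and between which labelled atoms, in the step `CS(=O)(=O)[C-:5]([N+:7](C)=[CH2:6])[C:3](C1CCC1)=[O:2]>>CS(=O)(=O)[C:5]1=[C:3](C2CCC2)[O:2][CH2:6][N:7]1C`?

As drawn, from left to right, this step is a ring closure of an acyl azomethine ylide to a 4-oxazoline.

C5 carries the methylsulfonyl group and the formal negative charge, and it is bonded to N7 and to C3. N7 carries a methyl group and the formal positive charge, and it is double-bonded to the methylene carbon C6. C3 is a ketone carbon: it bears a cyclobutyl group and is double-bonded to O2. The reactant is an open chain, and the run O2, C3, C5, N7, C6 has O2 at one end and C6 at the other. The product is a neutral molecule with a five-membered ring that holds one oxygen and one nitrogen. On the product side C6-O2 is the new bond, and it joins the two ends of that run. N7-C6 drops to a single bond, C3-O2 drops to a single bond, and C5-C3 rises to a double bond. The drawing has no bond that is gone outright. In the product C6 stands between O2 and N7, and the new double bond has the methylsulfonyl group at C5 and the cyclobutyl group at C3.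

Both levels are run on one set of geometries, from B3LYP-D3(BJ)/def2-SVP; a reaction energy is the difference between the reactant and the product, each at its lowest located minimum; the comparison is of electronic energies in the gas phase. The reaction energy of this step is -16.9 kcal/mol at M06-2X/def2-TZVP, -17.7 kcal/mol at ωB97M-V/def2-TZVP; that is a shift of -0.8 kcal/mol. Within the class, over 55 counted steps, the shift has a median of -1.2 kcal/mol, eight of ten from -1.5 kcal/mol to -0.7 kcal/mol; this step is among those counted and lies inside that span. Given a further step of the class, the estimate of the reaction energy at ωB97M-V/def2-TZVP is the value at M06-2X/def2-TZVP less 1.2 kcal/mol, give or take 0.5 kcal/mol (how far that span reaches from its median); such a margin covers the move from one level to the other and says nothing of the error left at the second. Applied to this step, the rule turns -16.9 kcal/mol into -18.1 kcal/mol (less 1.2 kcal/mol); the calculation at ωB97M-V/def2-TZVP has -17.7 kcal/mol, a gap of 0.4 kcal/mol, inside the margin; taken over unchanged, the value at M06-2X/def2-TZVP would lie 0.8 kcal/mol from the one at ωB97M-V/def2-TZVP.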